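`C/[N:7]=[N+:5](\C)[N-:2]C(=O)CC#N.C[C:4]#[CH:6]`

Two bonds have to be made, N7-C6 and N2-C4, and the drawing has none that must be broken outright: `C/[N:7]=[N+:5](\C)[N-:2]C(=O)CC#N.C[C:4]#[CH:6]>>C[N:7]1[N:5](C)[N:2](C(=O)CC#N)[C:4](C)=[CH:6]1`.

As drawn, from left to right, this step is a 1,3-dipolar cycloaddition of an azimine to an alkyne.

What are the two molecules on the left? The azimine `C/[N:7]=[N+:5](\C)[N-:2]C(=O)CC#N` has an open chain of three nitrogens, N7, N5 and N2, with a formal plus charge on N5 and a formal minus charge on N2. The alkyne `[CH:6]#[C:4]C` is propyne, with C4 as its inner alkyne carbon and C6 as its terminal one.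

What sits at the reacting atoms? N7, one end of the chain, carries a methyl group. N2, the other end, carries the cyanoacetyl group, joined through its carbonyl carbon. N5, the central nitrogen, also carries a methyl group. C4 bears the methyl group of propyne, and C6 bears a hydrogen.

What stands on the right? The product `C[C:4]1=[CH:6][N:7](C)[N:5](C)[N:2]1C(=O)CC#N` is a neutral ring of five atoms, in the order N7, N5, N2, C4, C6. The new bond N2-C4 joins the acylated nitrogen to the methyl-bearing carbon, and the new bond N7-C6 joins the methylated end nitrogen to the carbon with the hydrogen.

Which drawn bonds change their order? N7-N5, double on the left, drops to a single bond. C6-C4, triple on the left, is a double bond in the ring.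

Reaction energies are differences between the separate, relaxed molecules of the two sides; the two levels differ in how the energy is computed, not in the structures: the geometries are those of B3LYP-D3(BJ)/def2-SVP; all energies are electronic energies in the gas phase.

This step's reaction energy is -61.9 kcal/mol at B3LYP-D3(BJ)/def2-SVP and -53.0 kcal/mol at B3LYP-D3(BJ)/def2-TZVP; the shift is +8.9 kcal/mol.

Over 413 counted steps of this class, the median shift is +9.5 kcal/mol and eight of ten fall between +7.8 kcal/mol and +11.4 kcal/mol; this step, one of those counted, lies inside that span.

For a further step of this class, the reaction energy at B3LYP-D3(BJ)/def2-TZVP is estimated as the one at B3LYP-D3(BJ)/def2-SVP plus 9.5 kcal/mol; 1.9 kcal/mol is the margin (how far that span reaches from its median); what the margin covers is the shift's spread among the counted steps, not the error of either level.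

On this step: -61.9 kcal/mol plus 9.5 kcal/mol gives -52.4 kcal/mol; the value computed at B3LYP-D3(BJ)/def2-TZVP is -53.0 kcal/mol; the difference, 0.6 kcal/mol, is inside the margin.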